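Let us start with the groups on the reacting atoms, and you can read every one of them off the drawing: `c1ccc([N+:7](=[CH2:1])[O-:3])cc1.C[C:9]#[C:6]Br>>C[C:9]1=[C:6](Br)[CH2:1][N:7](c2ccccc2)[O:3]1`.

Take the left partner. C1 is a methylene end, carrying two hydrogens, and it is double-bonded to N7. N7 bears a formal positive charge and holds a phenyl group, and its third neighbour is O3, which bears a formal negative charge and carries no further group. So you have a nitrone, and the phenyl group stands one bond from C1 and one bond from O3.

Now the right partner. What hangs on its triple bond? C9 carries a methyl group and C6 carries a bromine atom, so neither carbon of C6-C9 has a hydrogen.

Which atoms meet? The labels on the right of the arrow tell you. The new bond C1-C6 joins the methylene end to the carbon with the bromine atom. The new bond O3-C9 joins the oxygen to the carbon with the methyl group.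

How many bonds form, and how many break? Two form, and none breaks, since every atom keeps its old neighbours. C1-N7 drops to a single bond. C6-C9 is drawn as a double bond in the product, with the methyl group and the bromine atom still in place. The formal charges on N7 and O3 are gone from the product.

Read around the product and you pass through O3, C9, C6, C1 and N7, a five-membered ring that holds the phenyl group on N7.

And the saddle point on the way there? At the transition state the reacting atoms form a ring of five atoms. How high is it?

No structure was relaxed in a solvent: each number there rests on single points at the gas-phase geometries and is set against the gas phase; energies are electronic, at B3LYP-D3(BJ)/def2-SVP, the barrier counted from the complex of the two partners; 0.5 kcal/mol or less counts as about the same.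

For this saddle point the calculation gives a barrier of 13.3 kcal/mol in the gas phase.

In acetonitrile the conductor-like model raises the barrier by 1.2 kcal/mol and SMD raises it by 0.1 kcal/mol: the second counts as about the same as in the gas phase.

In toluene the conductor-like model raises the barrier by 0.6 kcal/mol and SMD lowers it by 0.3 kcal/mol: the second counts as about the same as in the gas phase.

Of the two solvents in the conductor-like model, acetonitrile gives the higher barrier, by 0.6 kcal/mol.

The charges are IAO charges.

The labelled atoms are C1 of the methylene end, N7 and O3 of the nitrone, and C6 and C9 of the triple bond; at them C1-C6 and O3-C9 form, C1-N7 drops to a single bond, and C6-C9 goes from a triple to a double bond.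

The labelled atoms bear 0.21 e less charge, whatever its sign, at the transition state than at the reactant end of the path.

Take 100 steps computed alike whose labelled atoms bear over 0.10 e less charge, signs aside, at the transition state: acetonitrile in the conductor-like model lowers the barrier in 31 of them, leaves it about the same in 36 and raises it in 33; this step is among the 33 with the higher barrier; in SMD acetonitrile leaves this step's barrier about the same.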